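Student: How high is the barrier of this step, and how far does the number differ from one level of theory to another?

Tutor: Begin with the ring of four atoms in which the bonds change, and read it out of the reaction as drawn: `[H]/N=[CH:7]/[C:4](C)(C)[C:8](=O)O>>C[C:4](C)=[C:7]=N.O=[CH:8]O`. In the reactant, C7 carries H7 and a double bond to nitrogen, and C4, which bears two methyl groups, joins C7 to the acid carbon C8. At the saddle point the reacting atoms C4, C7, H7 and C8 form that ring. Read across the arrow and the changes are plain. H7 leaves C7, so C7-H7 breaks, and H7 ends on C8, where C8-H7 forms. C4-C8 breaks, which sets the acid carbon free in the small product `O=CO`. C4-C7 rises to a double bond in `CC(C)=C=N`.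

Three things stay open. How high is the saddle point above the reactant end of the path? What does the reaction energy come to? How far do these numbers differ from level to level?

The saddle point and the minima on both sides were optimised at B3LYP-D3(BJ)/def2-SVP, the geometry's own level, and the other levels are single points on those structures. Barriers are counted from the minimum at the reactant end of the path; unless something else is named they are given in electronic energy, in the gas phase, at B3LYP-D3(BJ)/def2-SVP. Start there: the calculation finds a barrier in electronic energy above the minimum at the reactant end of the path at B3LYP-D3(BJ)/def2-SVP in the gas phase that comes to 86.7 kcal/mol. The two ends of the path are separated by a reaction energy of 27.3 kcal/mol in electronic energy between the minima at the two ends of the path at B3LYP-D3(BJ)/def2-SVP in the gas phase.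

Now take the single-point levels in turn, starting with M06-2X/def2-TZVP. For this step it yields a barrier in electronic energy above the minimum at the reactant end of the path at M06-2X/def2-TZVP//B3LYP-D3(BJ)/def2-SVP in the gas phase that comes to 88.7 kcal/mol. Across the whole step it gives a reaction energy of 27.7 kcal/mol in electronic energy between the minima at the two ends of the path at M06-2X/def2-TZVP//B3LYP-D3(BJ)/def2-SVP in the gas phase. Set against B3LYP-D3(BJ)/def2-SVP, M06-2X/def2-TZVP//B3LYP-D3(BJ)/def2-SVP raises the barrier, counted from the minimum at the reactant end of the path, by 2.0 kcal/mol, both in electronic energy in the gas phase.

The remaining name is ωB97M-V/def2-TZVP. Here the step has a barrier in electronic energy above the minimum at the reactant end of the path at ωB97M-V/def2-TZVP//B3LYP-D3(BJ)/def2-SVP in the gas phase that comes to 89.0 kcal/mol. Its two ends are separated by a reaction energy of 29.5 kcal/mol in electronic energy between the minima at the two ends of the path at ωB97M-V/def2-TZVP//B3LYP-D3(BJ)/def2-SVP in the gas phase. Set against B3LYP-D3(BJ)/def2-SVP, ωB97M-V/def2-TZVP//B3LYP-D3(BJ)/def2-SVP raises the barrier, counted from the minimum at the reactant end of the path, by 2.3 kcal/mol, both in electronic energy in the gas phase.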